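`CO[C:5]1=[N:9][C@@H:6](c2ccccc2Cl)[CH2:4]1>>CO[C:5](/[N:9]=[CH:6]/c1ccccc1Cl)=[CH2:4]`

`CO[C:5]1=[N:9][C@H:6](C2OCCO2)[CH2:4]1>>CO[C:5](/[N:9]=[CH:6]/C1OCCO1)=[CH2:4]`

The two reactions shown share their class: either one, taken from left to right as drawn, is a four-electron ring opening of a 1-azetine.

One group separates the two reactions: the substituent on C6. In the 2-chlorophenyl member it is a benzene ring with a chlorine on the ring carbon beside the point of attachment. In the 1,3-dioxolan-2-yl member it is a saturated five-membered ring with two oxygens, attached through the carbon between them.

The left-hand side of each reaction is a four-membered ring holding one nitrogen. In that ring, the methylene carbon C4 is bonded to C5 and to C6, C5 carries a methoxy group and a double bond to N9, and N9 is singly bonded to C6. The right-hand side is an open chain that runs C4, C5, N9, C6, with C4 as a terminal methylene.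

Both members change the same bonds. C4-C6 is lost. C4-C5 rises to a double bond, N9-C6 rises to a double bond, and C5-N9 drops to a single bond.

The changed group stands directly on C6 on each side. On the left, C6 is the ring atom at one end of C4-C6. On the right, C6 is the chain end, one partner of the N9-C6 double bond.

What is compared throughout is the electronic reaction energy in the gas phase; reaction energies are ranked with their signs, the more negative being the lower, and not ranked at 1.0 kcal/mol or less apart; structures are not part of the comparison: reactants and products are those optimised at B3LYP-D3(BJ)/def2-SVP for both levels; one definition serves both members: right-hand side less left-hand side, taken between the reactant and the product, each at its lowest located minimum.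

The 2-chlorophenyl member's reaction energy at B3LYP-D3(BJ)/def2-SVP amounts to -3.5 kcal/mol, the 1,3-dioxolan-2-yl member's to 4.5 kcal/mol; the difference comes to 8.0 kcal/mol, and the lower value belongs to the 2-chlorophenyl member.

The 2-chlorophenyl member has a reaction energy of 3.8 kcal/mol at ωB97M-V/def2-TZVP, the 1,3-dioxolan-2-yl member one of 9.1 kcal/mol; the 2-chlorophenyl member's reaction energy is the lower of the two, by 5.3 kcal/mol.

Subtracting the 2-chlorophenyl member's reaction energy from the 1,3-dioxolan-2-yl member's gives the energy of a formal exchange: the 1,3-dioxolan-2-yl member's reaction forwards, the 2-chlorophenyl member's backwards.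

The 2-chlorophenyl member's reaction energy shifts by +7.3 kcal/mol between B3LYP-D3(BJ)/def2-SVP and ωB97M-V/def2-TZVP; the 1,3-dioxolan-2-yl member's shifts by +4.6 kcal/mol: the difference goes from +8.0 kcal/mol to +5.3 kcal/mol, a change of 2.7 kcal/mol.

In this class, where 399 pairs of 336 reactions are counted, 0.8 kcal/mol is the median size of a difference's change, 5.2 kcal/mol that of a reaction energy's shift; in eight pairs out of ten the change is 1.6 kcal/mol or less; 308 pairs can be ranked at B3LYP-D3(BJ)/def2-SVP, and at ωB97M-V/def2-TZVP the ranking is unchanged in 261, reversed in none and lost, as too close, in 47; this pair is part of that count.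

Looking ahead to the next pair of this class, the difference at B3LYP-D3(BJ)/def2-SVP serves as the estimate at ωB97M-V/def2-TZVP, to within 1.6 kcal/mol eight times out of ten; the lower member stays the lower in 261 of 308 pairs that can be ranked; for a single reaction energy the median shift is 5.2 kcal/mol, two times the difference's 0.8 kcal/mol or more; the accuracy of either level is not what these counts test.

Held against that rule, this pair's difference changes by 2.7 kcal/mol, outside the rule's 1.6 kcal/mol; the ranking is the same both times: the 2-chlorophenyl member lies lower at B3LYP-D3(BJ)/def2-SVP and at ωB97M-V/def2-TZVP.

How often such an estimate holds was counted on some computed cases of the class; for further cases it may hold less often.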